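`O=C(C(F)(F)F)[C:5](CCC/[CH:3]=[CH:9]/[CH:7]=[CH2:1])=[CH2:6]`

Start with the drawing. C5 carries the trifluoromethyl ketone and also a chain of three methylene groups that runs over to C3. C6 is a bare methylene end on C5. C1 is the methylene end of the diene, and C3 carries one hydrogen. C1-C7 and C9-C3 are drawn as double bonds, joined through C7-C9, and C6-C5 is drawn double as well. The whole step is drawn as `O=C(C(F)(F)F)[C:5](CCC/[CH:3]=[CH:9]/[CH:7]=[CH2:1])=[CH2:6]>>O=C(C(F)(F)F)[C@:5]12CCC[C@H:3]1[CH:9]=[CH:7][CH2:1][CH2:6]2`.

As drawn, from left to right, this step is an intramolecular Diels-Alder reaction.

C1-C6 forms, and C3-C5 forms as well. C7-C9 rises to a double bond. C1-C7 drops to a single bond, C9-C3 drops to a single bond and C6-C5 drops to a single bond. The product is a five-membered ring fused to a six-membered ring. The ketone stays on the fusion carbon C5. The transition state here is cis at the ring fusion and s-trans at the ketone.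

How high is the climb? The forecaster reasoned that the ketone should activate the alkene and bring the barrier down against an unactivated one. Against that, C5 would become quaternary, which should raise the cost. The short tether should constrain the approach, and the cis fusion through the five-membered ring should cost something too. For the overall energy, the forecaster reasoned that trading pi bonds for new sigma bonds should pay strongly. The quaternary carbon and the cis fusion should give some of that back, and the lost conjugation of the enone should cost a little.

Energies are given in electronic energy at ωB97M-V/def2-TZVP//B3LYP-D3(BJ)/def2-SVP in the gas phase, unless something else is named, and a barrier is counted from the reactant at its lowest located minimum. On that count the calculation lands on a 24.1 kcal/mol barrier in electronic energy above the reactant at its lowest located minimum at ωB97M-V/def2-TZVP//B3LYP-D3(BJ)/def2-SVP in the gas phase. The blind forecast of 24.0 kcal/mol for the barrier in electronic energy above the reactant at its lowest located minimum at ωB97M-V/def2-TZVP//B3LYP-D3(BJ)/def2-SVP in the gas phase lies 0.1 kcal/mol under the calculated value and counts as a hit.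

The minimum at the reactant end of the path is a starting point of its own, and counting from it gives a 21.1 kcal/mol barrier in electronic energy above the minimum at the reactant end of the path at ωB97M-V/def2-TZVP//B3LYP-D3(BJ)/def2-SVP in the gas phase.

Now keep the structures and change the method. On the geometries optimised at B3LYP-D3(BJ)/def2-SVP, the saddle point's and those of the minima on both sides, the barrier in electronic energy above the reactant at its lowest located minimum in the gas phase comes to 18.6 kcal/mol at B3LYP-D3(BJ)/def2-SVP, 22.1 kcal/mol at M06-2X/6-311+G(d,p), 25.2 kcal/mol at ωB97X-D/def2-TZVP and 24.1 kcal/mol at ωB97M-V/def2-TZVP. Taking the geometry's own level as the base, going from B3LYP-D3(BJ)/def2-SVP to M06-2X/6-311+G(d,p)//B3LYP-D3(BJ)/def2-SVP, in electronic energy in the gas phase, raises the barrier, counted from the reactant at its lowest located minimum, by 3.5 kcal/mol. Against that same base, going from B3LYP-D3(BJ)/def2-SVP to ωB97X-D/def2-TZVP//B3LYP-D3(BJ)/def2-SVP, in electronic energy in the gas phase, raises the barrier, counted from the reactant at its lowest located minimum, by 6.6 kcal/mol.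

Solvent comes last. Going from the gas phase to a conductor-like polarizable continuum model of acetonitrile at B3LYP-D3(BJ)/def2-SVP, in electronic energy, moves the barrier, counted from the reactant at its lowest located minimum, by 0.3 kcal/mol, which counts as about the same, and going from the gas phase to the SMD (solvation model based on density) continuum model of acetonitrile at B3LYP-D3(BJ)/def2-SVP, in electronic energy, moves the barrier, counted from the reactant at its lowest located minimum, by 0.3 kcal/mol, which counts as about the same. For the second solvent, going from the gas phase to a conductor-like polarizable continuum model of toluene at B3LYP-D3(BJ)/def2-SVP, in electronic energy, moves the barrier, counted from the reactant at its lowest located minimum, by 0.2 kcal/mol, which counts as about the same, and going from the gas phase to the SMD (solvation model based on density) continuum model of toluene at B3LYP-D3(BJ)/def2-SVP, in electronic energy, moves the barrier, counted from the reactant at its lowest located minimum, by 0.0 kcal/mol, which counts as about the same.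

That leaves where the step leads. The step ends with a reaction energy of -34.6 kcal/mol in electronic energy between the minima at the two ends of the path at ωB97M-V/def2-TZVP//B3LYP-D3(BJ)/def2-SVP in the gas phase. The geometry's own level has a reaction energy of -30.5 kcal/mol in electronic energy between the minima at the two ends of the path at B3LYP-D3(BJ)/def2-SVP in the gas phase. The calculation also gives a reaction energy of -36.8 kcal/mol in electronic energy between the separate, relaxed molecules of the two sides at ωB97M-V/def2-TZVP//B3LYP-D3(BJ)/def2-SVP in the gas phase. The blind forecast of -35.0 kcal/mol for the reaction energy in electronic energy between the separate, relaxed molecules of the two sides at ωB97M-V/def2-TZVP//B3LYP-D3(BJ)/def2-SVP in the gas phase lies 1.8 kcal/mol over the calculated value and counts as a hit.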